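How high is the barrier of the step `C[O:5][C:9][CH2:8]F>>C[O:5]/[CH:9]=[CH:8]\F`, and which numbers can the word barrier stand for? H8-C9 has to form and H8-C8 has to break. In the drawing of the reactant, C9 carries two bonds, one to O5 and one to C8, while C8 carries the fluorine and two hydrogens, H8 among them. On the product side, the former H8 sits on C9 and C8-C9 rises to a double bond. As drawn, from left to right, this step is a 1,2-shift of hydrogen in a singlet carbene.

Three questions are open. How high does the saddle point stand above the reactant? How far does that number move when the kind of energy changes? How far does it move when the level of theory changes on the same geometries?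

To start with the convention, energies are given in electronic energy at ωB97M-V/def2-TZVP//B3LYP-D3(BJ)/def2-SVP in the gas phase, unless something else is named, and a barrier is counted from the reactant at its lowest located minimum. For this step the calculation gives a barrier of 19.4 kcal/mol in electronic energy above the reactant at its lowest located minimum at ωB97M-V/def2-TZVP//B3LYP-D3(BJ)/def2-SVP in the gas phase.

Now the kind of energy. What does the zero-point energy do to that number? The step has a barrier of 17.2 kcal/mol in electronic energy with zero-point energy above the reactant at its lowest located minimum at ωB97M-V/def2-TZVP//B3LYP-D3(BJ)/def2-SVP in the gas phase. Seen as a shift, going from electronic energy to electronic energy with zero-point energy at B3LYP-D3(BJ)/def2-SVP in the gas phase lowers the barrier, counted from the reactant at its lowest located minimum, by 2.2 kcal/mol. Enthalpy comes next, with a barrier of 17.0 kcal/mol in enthalpy above the reactant at its lowest located minimum at ωB97M-V/def2-TZVP//B3LYP-D3(BJ)/def2-SVP in the gas phase. As a shift, going from electronic energy to enthalpy at B3LYP-D3(BJ)/def2-SVP in the gas phase lowers the barrier, counted from the reactant at its lowest located minimum, by 2.4 kcal/mol.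

The next quantity is the one that enters a rate expression: the gap between saddle point and reactant once heat and entropy at a given temperature are both counted. On that scale the step has a barrier of 17.4 kcal/mol in free energy (harmonic, 1 atm) above the reactant at its lowest located minimum at ωB97M-V/def2-TZVP//B3LYP-D3(BJ)/def2-SVP in the gas phase. As a shift, going from electronic energy to free energy (harmonic, 1 atm) at B3LYP-D3(BJ)/def2-SVP in the gas phase lowers the barrier, counted from the reactant at its lowest located minimum, by 2.0 kcal/mol. What of the treatment of the low modes? A second treatment gives a barrier of 17.4 kcal/mol in free energy (low modes after Grimme, 1 atm) above the reactant at its lowest located minimum at ωB97M-V/def2-TZVP//B3LYP-D3(BJ)/def2-SVP in the gas phase. The standard state is the remaining choice. With the harmonic treatment, the calculation arrives at a barrier of 17.4 kcal/mol in free energy (harmonic, 1 M) above the reactant at its lowest located minimum at ωB97M-V/def2-TZVP//B3LYP-D3(BJ)/def2-SVP in the gas phase. With the second treatment of the low modes, the step has a barrier of 17.4 kcal/mol in free energy (low modes after Grimme, 1 M) above the reactant at its lowest located minimum at ωB97M-V/def2-TZVP//B3LYP-D3(BJ)/def2-SVP in the gas phase.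

Now the level of theory, on unchanged geometries. Keeping the structures of the saddle point and of the minima on both sides as B3LYP-D3(BJ)/def2-SVP gave them, the barrier in electronic energy above the reactant at its lowest located minimum in the gas phase is 18.3 kcal/mol at B3LYP-D3(BJ)/def2-SVP, 20.8 kcal/mol at B3LYP-D3(BJ)/6-31G(d), 18.9 kcal/mol at M06-2X/def2-TZVP, 19.0 kcal/mol at ωB97X-D/def2-TZVP and 19.4 kcal/mol at ωB97M-V/def2-TZVP. How far does each stand from the value at the level of the geometry? Three comparisons answer that. To begin with, set against B3LYP-D3(BJ)/def2-SVP, B3LYP-D3(BJ)/6-31G(d)//B3LYP-D3(BJ)/def2-SVP raises the barrier, counted from the reactant at its lowest located minimum, by 2.5 kcal/mol, both in electronic energy in the gas phase. Next, set against B3LYP-D3(BJ)/def2-SVP, M06-2X/def2-TZVP//B3LYP-D3(BJ)/def2-SVP moves the barrier, counted from the reactant at its lowest located minimum, by 0.6 kcal/mol, which counts as about the same, both in electronic energy in the gas phase. Finally, set against B3LYP-D3(BJ)/def2-SVP, ωB97X-D/def2-TZVP//B3LYP-D3(BJ)/def2-SVP moves the barrier, counted from the reactant at its lowest located minimum, by 0.7 kcal/mol, which counts as about the same, both in electronic energy in the gas phase.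

Where does the step lead? It ends in `CO/C=C\F`. The step has a reaction energy in electronic energy between the minima at the two ends of the path at B3LYP-D3(BJ)/def2-SVP in the gas phase that comes to -46.2 kcal/mol. The step also has a reaction energy in electronic energy between the minima at the two ends of the path at ωB97M-V/def2-TZVP//B3LYP-D3(BJ)/def2-SVP in the gas phase that comes to -42.9 kcal/mol.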